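Let us begin with what you can read off the drawing of `C[CH2:6][CH:2](O)[CH2:9]C[C:5](N)=[CH2:4]`. C5 carries an amino group and is doubly bonded to the terminal methylene carbon C4. C2 carries a hydroxyl group. On one side of C2 stands C6, which bears H6 and a methyl group; on the other side stands the methylene carbon C9, and one further methylene carbon links C9 to C5.

Which bonds must change? The products are `C/[CH:6]=[CH:2]\O` and `N[C:5]1([CH3:4])C[CH2:9]1`. H6 moves over to the methylene end: H6-C6 breaks and C4-H6 forms. C9-C2 breaks, which cuts the chain into two molecules. C5-C9 forms, and with the methylene carbon between C5 and C9 it closes a ring of three carbons. C2-C6 rises to a double bond and C5-C4 drops to a single bond. At the transition state the reacting atoms C6, H6, C4, C5, C9 and C2 form a ring of six atoms.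

What would you expect from the structures alone? A forecaster who saw only the drawings reasoned as follows. The forecaster thought that the amino group would push electron density toward C4, so that C4 should take up H6 readily. It reasoned that the hydroxyl group on C2 would support positive character there as C9-C2 loosens, so this cleavage should be the easiest motion in the ring. Closing a three-membered ring at C5 was expected to demand unfavourable bond angles, so C5-C9 should change after C9-C2. The forecaster therefore pictured a single saddle point followed by a separate phase of ring closure, a path that would run in two stages. The forecaster judged that the saddle point would sit midway between the two ends, that is, central. The barrier was expected to exceed that of an ordinary fragmentation of this type, and the forecaster committed to a definite value for it.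

Now walk along the computed path. Two conventions come before any number. For the energies, unless something else is named, an energy here is an electronic energy at B3LYP-D3(BJ)/def2-SVP in the gas phase, and a barrier is counted from the minimum at the reactant end of the path. For the bonds, by bond order is meant the Wiberg bond order in the IAO basis, by charge the IAO charge.

Where do the four forming and breaking bonds stand at the reactant end of the stretch? Look at H6 between its two carbons and at C9 between C2 and C5: at 4% of the stretch of the path in which the bonds change the electronic energy at B3LYP-D3(BJ)/def2-SVP in the gas phase is 48.1 kcal/mol above the minimum at the reactant end of the path, with C4-H6 at 1.89 Å (bond order 0.05), C5-C9 at 2.34 Å (0.03), H6-C6 at 1.09 Å (0.90), C9-C2 at 1.97 Å (0.87).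

How high is the top of the path? The calculation finds an 88.6 kcal/mol barrier in electronic energy above the minimum at the reactant end of the path at B3LYP-D3(BJ)/def2-SVP in the gas phase. Beside it stands a 98.0 kcal/mol barrier in electronic energy above the minimum at the reactant end of the path at ωB97M-V/def2-TZVP//B3LYP-D3(BJ)/def2-SVP in the gas phase. On the height, the blind forecast of 52.0 kcal/mol for the barrier in electronic energy above the minimum at the reactant end of the path at B3LYP-D3(BJ)/def2-SVP in the gas phase lies 36.6 kcal/mol under the calculated value.

Where does that top lie? The transition state lies at 46% of the stretch of the path in which the bonds change. The blind forecast that the transition state would be central holds: judged by how far the bond changes have come, the transition state is central.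

How do the bonds stand against one another there? For the hydrogen, H6-C6 and C4-H6 are about equally far along at the transition state. Against the ring closure, C4-H6 is further along than C5-C9 at the transition state.

Next, look beyond the top, toward the product end. Keep your eye on the same four distances, on where H6 now sits and on how C9 stands between its old and its new partner: at 76% of the stretch of the path in which the bonds change the electronic energy at B3LYP-D3(BJ)/def2-SVP in the gas phase is 72.8 kcal/mol above the minimum at the reactant end of the path, with C4-H6 at 1.11 Å (bond order 0.87), C5-C9 at 1.95 Å (0.72), H6-C6 at 1.89 Å (0.06), C9-C2 at 2.46 Å (0.09).

What of the sequence of cleavage and ring closure? Here the blind forecast that C9-C2 would change before C5-C9 along the path has the numbers leaning in its favour: the bond orders put C9-C2 ahead, though the lead is not large enough on every measure for a firm call.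

And the number of stages? Regarding the shape of the path, the forecast that the path would run in two stages does not hold: the path has a single stage.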